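`C[SiH2:8][CH2:3]/[CH:4]=[CH:1]/c1ccc(F)cc1>>C[SiH2:8][C@H:1](c1ccc(F)cc1)[CH:4]=[CH2:3]`

`C[SiH2:8][CH2:3]/[CH:4]=[CH:1]/C(F)F>>C[SiH2:8][C@@H:1](C(F)F)[CH:4]=[CH2:3]`

The two reactions drawn here belong to one class: read from left to right, each is a 1,3-silyl shift of an allylsilane.

The single change between the two structures is the group on C1: a 4-fluorophenyl ring in the 4-fluorophenyl member, a difluoromethyl group in the difluoromethyl member. The rest of the two reactants is identical. Each reactant is an open-chain allylsilane: the silicon atom Si8 carries one methyl group and two hydrogens and is bonded to the methylene carbon C3, C3 is bonded to C4, and C4 is joined to C1 by a double bond. In both reactions the Si8-C1 bond forms and the Si8-C3 bond breaks. C3-C4 rises to a double bond, and C4-C1 drops to a single bond. The varied group is bonded directly to C1, an atom that gains a bond. The fluorine of the ring stands para to the ring carbon attached to C1; the two fluorines of the difluoromethyl group sit on the carbon attached to C1. Each product is again an allylsilane, in which C1 bears the methylsilyl group, the varied group, one hydrogen and a vinyl group made up of C4 and C3, with C3 as its methylene end. C1 is a stereocentre in each product.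

The zero of both barriers is the reactant at its lowest located minimum; two barriers that lie 1.0 kcal/mol or less apart count as too close to call; each structure is the one optimised at B3LYP-D3(BJ)/def2-SVP, whatever the level of its energy; the barriers are told in electronic energy, in the gas phase.

At B3LYP-D3(BJ)/def2-SVP, the 4-fluorophenyl member has a barrier of 47.9 kcal/mol and the difluoromethyl member one of 50.8 kcal/mol, a gap of 2.9 kcal/mol with the 4-fluorophenyl member as the lower.

The 4-fluorophenyl member's barrier stands at 46.6 kcal/mol and the difluoromethyl member's at 49.7 kcal/mol at B3LYP-D3(BJ)/def2-TZVP; the gap is 3.1 kcal/mol, and the lower barrier is the 4-fluorophenyl member's.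

The change from B3LYP-D3(BJ)/def2-SVP to B3LYP-D3(BJ)/def2-TZVP moves the 4-fluorophenyl member's barrier by -1.3 kcal/mol and the difluoromethyl member's by -1.1 kcal/mol; the gap between the two, counted as the difluoromethyl member's barrier less the 4-fluorophenyl member's, changes from +2.9 kcal/mol to +3.1 kcal/mol, by 0.2 kcal/mol.

For the 245 pairs counted in this class, which 186 reactions make up, barriers move by 1.3 kcal/mol in the median, gaps by 0.1 kcal/mol, each taken without its sign; in eight of ten pairs the gap moves by 0.4 kcal/mol at most; where the gap is called at B3LYP-D3(BJ)/def2-SVP, in 158 pairs, the order holds at B3LYP-D3(BJ)/def2-TZVP in 149, turns in none and is too close to call in 9; this pair is one of those counted.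

For a further pair of this class, what the gap is at B3LYP-D3(BJ)/def2-SVP serves as the estimate at B3LYP-D3(BJ)/def2-TZVP, and 0.4 kcal/mol is what eight of ten keep within; against a gap's 0.1 kcal/mol, a barrier's own median move is 1.3 kcal/mol: twice as much or more; what is counted is how the change of level carries through a pair, not the error of either level.

For this pair the gap's move is 0.2 kcal/mol: within the 0.4 kcal/mol of eight in ten; the 4-fluorophenyl member has the lower barrier at B3LYP-D3(BJ)/def2-SVP and at B3LYP-D3(BJ)/def2-TZVP alike: the order holds.

How often such an estimate holds was counted on some computed cases of the class; for further cases it may hold less often.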